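Which bonds does this step make, and what sits at the atoms that make them?

Take the drawing first, `O=c1o[cH:8][cH:1][cH:6][cH:9]1.CC[C:5](C(=O)OC)=[CH2:2]>>CC[C@@:5]1(C(=O)OC)[C@H:8]2OC(=O)[C@H:9]([CH:6]=[CH:1]2)[CH2:2]1`, and read the groups on and next to its reacting atoms.

The step drawn here, read from left to right, is a Diels-Alder reaction of a 2-pyrone with an alkene.

On the left stands the pyrone, a six-membered ring of one oxygen and five carbons, with a carbonyl group on the carbon beside that oxygen. Its reacting ends are C8 and C9. C8 is bonded to the ring oxygen, C9 is bonded to the carbonyl carbon, and each of them carries one hydrogen. Between them lie C1 and C6, each with one hydrogen as well. The alkene is the second molecule. Its end C2 is a methylene end with two hydrogens, and its other end C5 carries an ethyl group and a methyl ester group and has no hydrogen.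

On the product side there are two new bonds. C9-C2 forms, and C8-C5 forms. No bond breaks as drawn. C2-C5 drops to a single bond. In the ring, C1-C8 drops to a single bond, C9-C6 drops to a single bond, and C6-C1 rises to a double bond.

The product is a bicyclic lactone. C8 and C9 are its bridgeheads, and three bridges of two atoms each run between them: the ring oxygen with the carbonyl carbon, C1 with C6, and C5 with C2. C5 now has four carbon neighbours: C2, C8, the first carbon of the ethyl group and the ester carbon. The drawing fixes the configuration at C5, C8 and C9.

Reaction energies are differences between the separate, relaxed molecules of the two sides; the comparison is of electronic energies in the gas phase; the two levels differ in how the energy is computed, not in the structures: the geometries are those of B3LYP-D3(BJ)/def2-SVP.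

This step's reaction energy is -24.7 kcal/mol at B3LYP-D3(BJ)/def2-SVP and -30.1 kcal/mol at ωB97M-V/def2-TZVP: the reaction energy shifts by -5.4 kcal/mol.

For this class (317 counted steps), the shift has its median at -5.2 kcal/mol; -6.4 kcal/mol to -4.2 kcal/mol holds eight of ten; this step, one of those counted, lies inside that span.

As to a further step of the class, take 5.2 kcal/mol off the value at B3LYP-D3(BJ)/def2-SVP, and the result estimates that step's reaction energy at ωB97M-V/def2-TZVP, give or take 1.2 kcal/mol (how far that span reaches from its median); the margin is on the shift between the two levels alone, not on how accurate either level is.

Worked on this step, -24.7 kcal/mol less 5.2 kcal/mol makes -29.9 kcal/mol; the value computed at ωB97M-V/def2-TZVP is -30.1 kcal/mol; the difference, 0.2 kcal/mol, is inside the margin.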